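Start with what the forecaster could see. It had the two drawn molecules, the list of bonds that change, the method and the question. It had no energy, no length and no bond order from the calculation. You are in the same position for the next few minutes, so look at the drawings with me.

Partner A is `CN(C)C(=O)[CH:3]=[N+:8]=[N-:9]`, which bears C3, N8 and N9, and partner B is `[CH:1]#[C:6]C(F)(F)F`, which bears C1 and C6. In partner A the carbon C3 carries the dimethylamide carbonyl group and is joined to N8, and N8 is joined to the terminal nitrogen N9. In partner B the carbon C6 carries the trifluoromethyl group, and C1 carries a hydrogen. What has to happen? C3-C6 forms and N9-C1 forms, and a ring of five atoms closes, as you see in the product `CN(C)C(=O)[C@H]1N=NC=C1C(F)(F)F`.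

Now the forecast. The forecaster reasoned that the two ends of partner A would close onto the two alkyne carbons in a single act. It thought that the dimethylamide group would pull density out of C3, and that this would damp the push from the carbon end. It thought that the trifluoromethyl group would deplete the alkyne, and, probably mistaking the polarity, that C6 would be the end that C3 seeks; that group usually makes the far carbon, C1, the more electrophilic end. Mistakenly taking both partners to be deactivated toward each other, when the trifluoromethyl group in fact activates the alkyne toward a diazo compound, the forecaster expected a barrier of middling height that would still be accessible. For the geometry, the forecaster argued from its view of C6 that the carbon-carbon contact should have the stronger orbital match and the greater polarization. It expected that contact to be the tighter of the two at the saddle point, and it expected the nitrogen-carbon contact to be the more stretched one. Since nothing breaks, the forecaster expected a large release of energy. From that release and from forming bonds still stretched beyond their final lengths, the forecaster concluded that the saddle point would lie toward the reactant side.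

That is the forecast; from here on you hear the calculation. Where do the two contacts stand when the energy is at its top? The optimised saddle point, whose reacting atoms form a ring of five atoms and whose amide carbonyl group is s-cis to the C3-N8 double bond, has C3-C6 at 2.23 Å at the transition state. On this carbon-carbon distance, the forecast of 2.25 Å for C3-C6 came out 0.02 Å too long, which counts as a hit. The other contact appears as N9-C1 at 2.25 Å. The forecast of 2.55 Å for N9-C1 came out 0.30 Å too long. For scale, the finished ring has C3-C6 at 1.50 Å at the product end of the path and N9-C1 at 1.43 Å.

How far have the bonds come, counted in bond order? A word on terms: by bond order is meant the Wiberg bond order in the IAO basis, by charge the IAO charge, at B3LYP-D3(BJ)/def2-SVP. With that settled, C3-C6 has made 31% of its change in bond order at the transition state, and N9-C1 has made 26% of its change in bond order. Across the pair, the two forming bonds have made 28% of their change in bond order on average. The calculation also assigns a synchronicity of 0.93 at the transition state. As to the place of the saddle point on the path, the blind forecast that the transition state would be early holds: the saddle point is early.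

What about charge passing between the two molecules? In the computed structure partner A has given up 0.15 e of charge at the transition state.

Now you need energies, and they need a convention: the level is B3LYP-D3(BJ)/def2-TZVP//B3LYP-D3(BJ)/def2-SVP in the gas phase and the energies are given in electronic energy, unless something else is named; a barrier is counted from the separated molecules. What does it cost to bend each molecule into shape? Here the electronic distortion energy of partner A at B3LYP-D3(BJ)/def2-SVP in the gas phase, 18.2 kcal/mol, is larger than that of partner B, 11.4 kcal/mol. Against that cost stands an electronic interaction energy of -21.2 kcal/mol between the two distorted partners at the transition state at B3LYP-D3(BJ)/def2-SVP in the gas phase. And where does the path end? The ring closure comes with a reaction energy of -45.8 kcal/mol in electronic energy between the separate, relaxed molecules of the two sides at B3LYP-D3(BJ)/def2-TZVP//B3LYP-D3(BJ)/def2-SVP in the gas phase. How high is the top? On the geometry's own level you find a barrier in electronic energy above the separated molecules at B3LYP-D3(BJ)/def2-SVP in the gas phase that comes to 8.3 kcal/mol. The refined energy gives a barrier in electronic energy above the separated molecules at B3LYP-D3(BJ)/def2-TZVP//B3LYP-D3(BJ)/def2-SVP in the gas phase that comes to 13.1 kcal/mol. Set against this figure, the blind forecast of 15.0 kcal/mol for the barrier in electronic energy above the separated molecules at B3LYP-D3(BJ)/def2-TZVP//B3LYP-D3(BJ)/def2-SVP in the gas phase came out 1.9 kcal/mol too high, which counts as a hit. With the geometries unchanged, a better level, ωB97M-V/def2-TZVP, gives this step a barrier of 13.7 kcal/mol and a reaction energy of -53.3 kcal/mol.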